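`CC(C)[CH:6](C)[NH2:1].O=[C:3]=[NH:7]`

Two bonds have to be made, C3-H6 and N7-H1, and two have to be broken, C6-H6 and N1-H1. The amine `CC(C)[CH:6](C)[NH2:1]` carries both hydrogens that move: H6 sits on the carbon C6, which also bears a methyl and an isopropyl group, and H1 sits on the neighbouring nitrogen N1. The second molecule, `O=[C:3]=[NH:7]`, offers the two atoms that receive them: the carbon C3, bonded to oxygen and to N7, and the nitrogen N7 itself. The whole change is `CC(C)[CH:6](C)[NH2:1].O=[C:3]=[NH:7]>>[H]/[N:1]=[C:6](\C)C(C)C.O=[CH:3][NH2:7]`. In the drawn products C6-N1 rises to a double bond, which gives the imine `[H]/[N:1]=[C:6](\C)C(C)C`, and N7-C3 drops to a single bond, which gives `[NH2:7][CH:3]=O`. The atoms C6, H6, C3, N7, H1 and N1 are linked in a closed chain, and at the transition state the reacting atoms form a ring of six atoms.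

Three things are open. Do the two hydrogens cross in one stage or in two? Which of the two transfers runs ahead of the other? Where on the path does the top of the energy profile lie, and how high is it?

Two conventions come before any number. By bond order is meant the Wiberg bond order in the IAO basis, by charge the IAO charge. Unless something else is named, an energy here is an electronic energy at B3LYP-D3(BJ)/def2-SVP in the gas phase, and a barrier is counted from the complex of the two partners.

The walk starts near the reactant end, where the thing to look at is how each hydrogen stands between its old and its new neighbour. In the calculation, at 25% of the stretch of the path in which the bonds change the electronic energy at B3LYP-D3(BJ)/def2-SVP in the gas phase is 20.7 kcal/mol above the complex of the two partners, with C3-H6 at 1.70 Å (bond order 0.13), N7-H1 at 1.87 Å (0.07), C6-H6 at 1.15 Å (0.78), N1-H1 at 1.03 Å (0.85).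

The next thing to look at is the shape of the profile and the sequence of the transfers. On the shape, the path has a single stage. As for the carbon-bound hydrogen against the nitrogen-bound one, along the path C6-H6 changes before N1-H1, and along the path N7-H1 lags behind C3-H6. The positions of the midpoints make this countable: C6-H6 reaches half of its change at 49% of the stretch of the path in which the bonds change, while N1-H1 reaches half of its change at 76% of that stretch. For the two bonds of H1 itself, along the path N1-H1 and N7-H1 change together.

Then comes the saddle point. On its position, the transition state comes at 64% of the stretch of the path in which the bonds change. The optimised structure there stands for a barrier of 33.3 kcal/mol in electronic energy above the complex of the two partners at B3LYP-D3(BJ)/def2-SVP in the gas phase. A single-point energy on the same geometry yields a barrier of 42.2 kcal/mol in electronic energy above the complex of the two partners at ωB97M-V/def2-TZVP//B3LYP-D3(BJ)/def2-SVP in the gas phase.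

What remains is the product end, where the question is what is left of the old bonds of H6 and H1 and how far the profile has come back from its top. There, at 99% of the stretch of the path in which the bonds change the electronic energy at B3LYP-D3(BJ)/def2-SVP in the gas phase is 13.7 kcal/mol above the complex of the two partners, with C3-H6 at 1.11 Å (bond order 0.85), N7-H1 at 1.04 Å (0.76), C6-H6 at 1.84 Å (0.05), N1-H1 at 1.64 Å (0.14).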